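The bonds that form and break come first, and the whole story of this step sits in the drawing: `[Pd:3]<-1(<-[P:2](C)(c2ccccc2)C)([c:4]2cc(cc(Cl)c2)Nc2nc(SC)nc3ncccc23)([Br:5])<-[CH:6](C(=O)OC)=[CH2:1]1>>[Pd:3]<-1<-2(<-[P:2](C)(c3ccccc3)C)([C@H:6](C(OC)=O)[CH2:1][c:4]13[cH]2c(Nc1nc(nc2c1cccn2)SC)cc(c3)Cl)[Br:5]`. As drawn, C4-C1 forms, Pd3-C1 breaks, C6-C1 drops to a single bond and Pd3-C4 loosens. What happens here is an insertion of an alkene into a bond between palladium and an aryl carbon. An arrow shows a ligand atom that lends electrons to the metal, and arrows from neighbouring carbons stand for one side-on hold. Both geometries and energies are those of OrbMol v2, which is a neural network potential.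

Read the metal next. Pd3 carries the aryl ring through C4 and the acrylate alkene through C6 and C1. The ligands on Pd3 at the start include dimethylphenylphosphine and bromide. The aryl ring has a chlorine and a secondary amine, each meta to C4, and that amine links out to a pyridopyrimidine bearing a methylthio group. C6 carries the methyl ester, while C1 is the bare methylene end of the alkene. In the end drawing, C1 sits between C4 and C6, and C6 is bonded to Pd3 with the ester still on it.

The drawing leaves some things open, and I ask them before looking at distances. Which ligand sits across from which on Pd3, and did anything reshuffle along the way? On Pd3, C4 lies opposite Br5 at the start and C6 opposite P2 at the end, and no rearranged form was examined. How does the alkene lie at the start? The alkene starts near the plane of the other ligands, so no turn from an upright form is in the barrier. What holds the moved ring on the metal at the end? At the end the ring that moved is held side-on by Pd3, through C4 and a neighbouring carbon, drawn as two arrows.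

Now the geometry along the path, starting with the new bond. C4-C1 passes from 2.76 Å in the reactant form to 1.96 Å at the transition state and to 1.52 Å in the product form. Then comes the metal's hold on the aryl ring. Pd3-C4 is 2.02 Å in the reactant form and 2.11 Å at the saddle point. The methylene end of the alkene follows. Pd3-C1 reads 2.31 Å in the transition structure, against 2.37 Å in the reactant form and 2.73 Å in the product form. Its partner carbon and the alkene bond itself come after that. Pd3-C6 goes from 2.11 Å in the transition state to 2.07 Å in the product form. At the saddle point C6-C1 reads 1.43 Å; it is 1.35 Å in the reactant form and 1.53 Å in the product form. The remaining ligands move along too. At the transition state Pd3-P2 comes to 2.32 Å; it is 2.26 Å in the reactant form and 2.39 Å in the product form. Pd3-Br5 runs from 2.51 Å through 2.45 Å in the transition state to 2.42 Å.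

OrbMol v2 approximates ωB97M-V/def2-TZVPD, and a small network taught at this level on similar steps corrected its electronic energies. On to the energies. Numbers mean gas-phase electronic energy, measured from the first minimum. The step has to clear a barrier that comes to 14.1 kcal/mol. One initial conformer stands behind the barrier. Counted from the start, the final form is 7.6 kcal/mol lower. The profile also carries an activation barrier of 21.7 kcal/mol for the way back. This is one step of the cycle, from a complex taken as formed.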